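Chlorine on one alkyne carbon and two neighbouring methylene groups in a fluorine-bearing ring: that is what sits at the reacting atoms of `F[C:12]1=[CH:5][CH2:7][CH2:6][CH:4]=[CH:9]1.Cl[C:8]#[CH:11]>>F[c:12]1[cH:5][cH:7][cH:6][cH:4][cH:9]1.Cl[CH:8]=[CH2:11]`. As drawn, from left to right, this step is a transfer of two hydrogens from a cyclohexadiene to an alkyne, drawn as one step.

The molecule that gives up the hydrogens is a six-membered ring with two double bonds. Those double bonds are C12-C5 and C4-C9, joined through the single bond C9-C12, and the fluorine sits on C12. The methylene carbons C7 and C6 are bonded to each other, with C7 also bonded to C5 and C6 also bonded to C4. Its partner is chloroethyne, with the chlorine on C8 and a hydrogen on C11. On the product side stand fluorobenzene and chloroethene. H7 passes from C7 to C11: H7-C7 breaks and H7-C11 forms. H6 passes from C6 to C8: C6-H6 breaks and H6-C8 forms. C8 then carries the chlorine and the former H6, while C11 carries two hydrogens, the former H7 among them, and C11-C8 is a double bond where the alkyne had a triple bond. C7 and C6 each end with one hydrogen, as ring members of the benzene.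

By reaction energy is meant the difference between the separate, relaxed molecules of the two sides; all energies are electronic energies in the gas phase; the two levels differ in how the energy is computed, not in the structures: the geometries are those of B3LYP-D3(BJ)/def2-SVP.

This step's reaction energy is -61.5 kcal/mol at B3LYP-D3(BJ)/def2-SVP and -60.6 kcal/mol at B3LYP-D3(BJ)/def2-TZVP; the shift is +0.9 kcal/mol.

For this class (46 counted steps), the shift has its median at +0.9 kcal/mol; +0.6 kcal/mol to +1.4 kcal/mol holds eight of ten; this step is among those counted and lies inside that span.

As to a further step of the class, add 0.9 kcal/mol to the value at B3LYP-D3(BJ)/def2-SVP, and the result estimates that step's reaction energy at B3LYP-D3(BJ)/def2-TZVP, allowing 0.5 kcal/mol (how far that span reaches from its median); that margin is on the change of level alone; a margin of more than half the median (0.5 kcal/mol on 0.9 kcal/mol) leaves the sign of the shift settled in eight cases of ten and its size open between +0.6 kcal/mol and +1.4 kcal/mol: what carries over is which way, not how far.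

Worked on this step, -61.5 kcal/mol plus 0.9 kcal/mol makes -60.6 kcal/mol: the value at B3LYP-D3(BJ)/def2-TZVP, to the tenth; taken over unchanged, the value at B3LYP-D3(BJ)/def2-SVP would lie 0.9 kcal/mol from the one at B3LYP-D3(BJ)/def2-TZVP.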